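Take the step as drawn: `CC[c:7]1[n:1][n:10][cH:9][n:2][n:8]1.C[C:5]#[CH:4]>>CC[C@:7]12[N:1]=[N:10][C@H:9]([N:2]=[N:8]1)[C:5](C)=[CH:4]2`. The ethyl group sits on C7 and a hydrogen on C9, the two carbons of the six-membered ring, whose other four atoms are nitrogens. In the alkyne the methyl group sits on C5 and a hydrogen on C4. Two bonds form, C7-C4 and C9-C5, and the product is a bicycle with C7 and C9 as its bridgeheads. N1-N10 rises to a double bond, and N8-N2 does too, while C4-C5 drops from a triple to a double bond and the ring's C-N bonds all end as single bonds.

As drawn, from left to right, this step is a Diels-Alder reaction of an azine with an alkyne.

What would the structures alone lead one to expect? The forecaster reasoned that the nitrogen-rich ring would accept electron density from the alkyne. The forecaster argued that the ethyl group on C7 would work slightly against the step. The methyl group on C5 should help a little. The forecaster judged propyne a rather poor partner for the ring. For the reaction energy the forecaster reasoned that the two new sigma bonds would bring a gain. The loss of the ring's stabilisation should offset part of that gain, and the bicyclic frame should offset part of it too. The adduct was expected to lie below the separated molecules.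

Any height needs a convention, and here it is this: unless something else is named, an energy here is an electronic energy at ωB97M-V/def2-TZVP on geometries from B3LYP-D3(BJ)/def2-SVP in the gas phase and a barrier is counted from the separated molecules. How high, then, is the saddle point? The calculation gives a barrier that comes to 17.5 kcal/mol above the separated molecules, in electronic energy at ωB97M-V/def2-TZVP//B3LYP-D3(BJ)/def2-SVP in the gas phase. The blind forecast of 23.0 kcal/mol for the barrier in electronic energy above the separated molecules at ωB97M-V/def2-TZVP//B3LYP-D3(BJ)/def2-SVP in the gas phase proved 5.5 kcal/mol too high.

Is bare electronic energy the right quantity to quote? With zero-point energy included, the saddle point stands at a barrier that comes to 18.9 kcal/mol above the separated molecules, in electronic energy with zero-point energy at ωB97M-V/def2-TZVP//B3LYP-D3(BJ)/def2-SVP in the gas phase. Enthalpy brings a barrier that comes to 17.9 kcal/mol above the separated molecules, in enthalpy at ωB97M-V/def2-TZVP//B3LYP-D3(BJ)/def2-SVP in the gas phase.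

The quantity that enters the rate of a step is the work needed to reach the saddle point at a given temperature and pressure, with thermal motion counted in. What does it come to here? The harmonic treatment yields a barrier that comes to 31.8 kcal/mol above the separated molecules, in free energy (harmonic, 1 atm) at ωB97M-V/def2-TZVP//B3LYP-D3(BJ)/def2-SVP in the gas phase. The barrier, counted from the separated molecules, rises by 14.3 kcal/mol when free energy (harmonic, 1 atm) takes the place of electronic energy at B3LYP-D3(BJ)/def2-SVP in the gas phase. How much hangs on the treatment of the low modes? Grimme's treatment yields a barrier that comes to 31.4 kcal/mol above the separated molecules, in free energy (low modes after Grimme, 1 atm) at ωB97M-V/def2-TZVP//B3LYP-D3(BJ)/def2-SVP in the gas phase. And the standard state? The change of standard state leaves a barrier that comes to 29.5 kcal/mol above the separated molecules, in free energy (low modes after Grimme, 1 M) at ωB97M-V/def2-TZVP//B3LYP-D3(BJ)/def2-SVP in the gas phase.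

One assumption remains to be questioned: every barrier so far starts at the separated molecules. What if the count starts at the complex at the reactant end of the path? The calculation then shows a barrier that comes to 22.2 kcal/mol above the complex of the two partners, in electronic energy at ωB97M-V/def2-TZVP//B3LYP-D3(BJ)/def2-SVP in the gas phase. The same zero in free energy shows a barrier that comes to 25.2 kcal/mol above the complex of the two partners, in free energy (low modes after Grimme, 1 atm) at ωB97M-V/def2-TZVP//B3LYP-D3(BJ)/def2-SVP in the gas phase. Counted from the complex of the two partners the barrier in electronic energy at B3LYP-D3(BJ)/def2-SVP in the gas phase is 6.6 kcal/mol higher than counted from the separated molecules. One caution: in a basis of this size each partner borrows the other's basis functions once the two are close, which lowers the complex and the transition state by a few kcal/mol against the separated molecules (basis-set superposition).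

Where does the step lead? The path has a reaction energy of -34.1 kcal/mol between the minima at the two ends of the path, in electronic energy at ωB97M-V/def2-TZVP//B3LYP-D3(BJ)/def2-SVP in the gas phase. The smaller basis gives a reaction energy of -32.8 kcal/mol between the minima at the two ends of the path, in electronic energy at B3LYP-D3(BJ)/def2-SVP in the gas phase. The two sides have a reaction energy of -38.8 kcal/mol between the separate, relaxed molecules of the two sides, in electronic energy at ωB97M-V/def2-TZVP//B3LYP-D3(BJ)/def2-SVP in the gas phase. The blind forecast of -24.0 kcal/mol for the reaction energy in electronic energy between the separate, relaxed molecules of the two sides at ωB97M-V/def2-TZVP//B3LYP-D3(BJ)/def2-SVP in the gas phase proved 14.8 kcal/mol too high.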